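In `Cc1ccc(/[C:9](=[N:8]\C)[N:6]=[N+:5]=[N-:7])cc1>>Cc1ccc(-[c:9]2[n:8](C)[n:7][n:5][n:6]2)cc1`, the carbon C9 carries the aryl ring and is double-bonded to N8, which bears a methyl group. The third substituent on C9 is the azide chain, joined through N6 and running on to N5 and N7. N5 bears the formal positive charge and N7 the formal negative one. On the right, the five atoms C9, N8, N7, N5 and N6 make up one five-membered ring, with the aryl ring on C9 and the methyl group on N8. The one bond that forms is N8-N7, and the product as drawn carries no formal charges.

The step drawn here, read from left to right, is an azide-tetrazole ring closure.

The forecaster pictured the lone pair on N8 attacking N7. It reasoned that the geometry drawn would already turn that lone pair toward the azide chain. The forecaster expected the main cost to lie in rotating the azide into the plane and bending the linear unit. It also expected a cost from losing the azide's delocalization early on the path. The forecaster judged that the methyl on N8 would slightly ease the attack, and that the methyl on the aryl ring would hardly matter. The forecaster reasoned that the step would run clearly downhill. It argued that a new sigma bond and an aromatic ring would outweigh the azide's delocalization and one pi bond. It assumed that the aryl group would keep roughly its conjugation across the step.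

The height of the saddle point needs a convention: the level is ωB97M-V/def2-TZVP//B3LYP-D3(BJ)/def2-SVP in the gas phase and the energies are given in electronic energy, unless something else is named; a barrier is counted from the reactant at its lowest located minimum. Reaching the saddle point takes a 13.7 kcal/mol barrier in electronic energy above the reactant at its lowest located minimum at ωB97M-V/def2-TZVP//B3LYP-D3(BJ)/def2-SVP in the gas phase. The blind forecast of 17.0 kcal/mol for the barrier in electronic energy above the reactant at its lowest located minimum at ωB97M-V/def2-TZVP//B3LYP-D3(BJ)/def2-SVP in the gas phase came out 3.3 kcal/mol too high.

The first correction to the bare electronic energy concerns zero-point motion, which leaves a 13.3 kcal/mol barrier in electronic energy with zero-point energy above the reactant at its lowest located minimum at ωB97M-V/def2-TZVP//B3LYP-D3(BJ)/def2-SVP in the gas phase.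

The enthalpy of activation is the enthalpy difference between the saddle point and the reactant, which takes in the thermal energy of the molecular motions and the pressure-volume term on top of the zero-point energy.

On this footing the step shows a 12.8 kcal/mol barrier in enthalpy above the reactant at its lowest located minimum at ωB97M-V/def2-TZVP//B3LYP-D3(BJ)/def2-SVP in the gas phase. The next rung of the ladder brings a 13.4 kcal/mol barrier in free energy (harmonic, 1 atm) above the reactant at its lowest located minimum at ωB97M-V/def2-TZVP//B3LYP-D3(BJ)/def2-SVP in the gas phase. A change of standard state brings a 13.4 kcal/mol barrier in free energy (harmonic, 1 M) above the reactant at its lowest located minimum at ωB97M-V/def2-TZVP//B3LYP-D3(BJ)/def2-SVP in the gas phase. The low vibrational modes are the remaining choice, and their treatment yields a 13.6 kcal/mol barrier in free energy (low modes after Grimme, 1 atm) above the reactant at its lowest located minimum at ωB97M-V/def2-TZVP//B3LYP-D3(BJ)/def2-SVP in the gas phase. The same change of standard state then yields a 13.6 kcal/mol barrier in free energy (low modes after Grimme, 1 M) above the reactant at its lowest located minimum at ωB97M-V/def2-TZVP//B3LYP-D3(BJ)/def2-SVP in the gas phase.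

The path ends at the closed ring `Cc1ccc(-c2nnnn2C)cc1`. The calculation finds a -23.6 kcal/mol reaction energy in electronic energy between the minima at the two ends of the path at ωB97M-V/def2-TZVP//B3LYP-D3(BJ)/def2-SVP in the gas phase. Next stands a -23.6 kcal/mol reaction energy in electronic energy between the separate, relaxed molecules of the two sides at ωB97M-V/def2-TZVP//B3LYP-D3(BJ)/def2-SVP in the gas phase. Beside these stands a -18.2 kcal/mol reaction energy in electronic energy between the minima at the two ends of the path at B3LYP-D3(BJ)/def2-SVP in the gas phase. On the overall energy of the step, the blind forecast of -24.0 kcal/mol for the reaction energy in electronic energy between the separate, relaxed molecules of the two sides at ωB97M-V/def2-TZVP//B3LYP-D3(BJ)/def2-SVP in the gas phase came out 0.4 kcal/mol too low, which counts as a hit.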